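Which groups sit at the reacting atoms of `N#Cc1ccc([C@H:7]2[CH:9]=[CH:3][O:1]2)cc1>>N#Cc1ccc(/[CH:7]=[CH:9]/[CH:3]=[O:1])cc1`? C7 bears a benzene ring and one hydrogen, and it is drawn as a stereocentre. The cyano group stands on the benzene carbon para to the one attached to C7. C9 and C3 each bear one hydrogen. O1 bears nothing beyond its two ring bonds, to C3 and to C7.

As drawn, from left to right, this step is a four-electron ring opening of a 2H-oxete.

What does the reactant look like around these atoms? Its oxygen-containing ring has four atoms, joined in the order O1, C3, C9, C7 and closed by the bond from C7 back to O1. The one double bond of this ring joins C3 and C9. C3 is thus an alkene carbon bound to oxygen, and C7 is the one saturated ring carbon.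

Which bond breaks? O1-C7 breaks. It is the one bond lost in this step, and no bond forms between atoms that were unconnected in the reactant.

What becomes of the other ring bonds? Each of the three changes its order. C3-C9 drops to a single bond. O1-C3 rises to a double bond. C9-C7 rises to a double bond.

What is new in the product? `N#Cc1ccc(/[CH:7]=[CH:9]/[CH:3]=[O:1])cc1` is an open chain with an aldehyde group at C3, where O1 is now the carbonyl oxygen. The new alkene is drawn trans, with the benzene ring on C7 and the aldehyde carbon on C9 on opposite sides, and C7 is a stereocentre no longer.

Electronic energies in the gas phase, barriers from the reactant at its lowest located minimum; both levels on geometries from B3LYP-D3(BJ)/def2-SVP. At B3LYP/def2-SVP this step's barrier is 18.1 kcal/mol, at B3LYP-D3(BJ)/def2-SVP 18.1 kcal/mol: a move by 0.0 kcal/mol. Among the 206 steps of its class computed alike the median move is -0.5 kcal/mol; between -0.9 kcal/mol and 0.0 kcal/mol lie eight of ten: this step lies at the upper edge of that span. A small median move, -0.5 kcal/mol: on a next step of this class computed alike allow for 0.5 kcal/mol around the barrier at B3LYP/def2-SVP with the median added: so near the sum came to the barrier at B3LYP-D3(BJ)/def2-SVP in eight of ten or more of these steps. For this step the sum is 17.6 kcal/mol and the barrier at B3LYP-D3(BJ)/def2-SVP 18.1 kcal/mol: 0.5 kcal/mol apart, within the allowance.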